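`COC(=O)[C:8]1=[C:4](c2ccccc2Cl)[C@H:6]2O[C@@H:3]1[CH:2]=[CH:7]2`

Let us begin with what the drawing gives us, before anyone talks about energy. We have a bicyclic skeleton whose two bridgehead carbons are C3 and C6, and one oxygen links them. C3 is bonded to C8, and C8 carries the ester group. C6 is bonded to C4, and C4 carries the ortho-chlorophenyl ring. C8 and C4 share a double bond. On the other side of the skeleton, C2 and C7 share a double bond too, and each carries one hydrogen. Here is the step as we have it on the board: `COC(=O)[C:8]1=[C:4](c2ccccc2Cl)[C@H:6]2O[C@@H:3]1[CH:2]=[CH:7]2>>COC(=O)[c:8]1[c:4](-c2ccccc2Cl)[cH:6]o[cH:3]1.[CH:7]#[CH:2]`. As drawn, from left to right, this step is a retro-Diels-Alder loss of an alkyne from a 7-oxanorbornadiene to a furan. Two bonds break, C6-C7 and C3-C2. C2 and C7 leave as acetylene, and C8, C4, C6, the oxygen and C3 stay behind in the furan.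

What would someone expect from these structures alone? The forecaster pictured both bridge bonds cleaving in one concerted event, with a single transition state and no intermediate. The forecaster reasoned that the ester group would polarize the developing ring, so it expected C3-C2 to stretch ahead of C6-C7. The forecaster judged the fragmentation to be uphill in electronic energy, so it expected a late transition state on the product side. The forecaster reasoned that the step would need heating, and it expected the ester and aryl groups to weaken the ring bonds and shave something off the barrier.

Now we walk the path from the reactant end. Unless something else is named, an energy here is an electronic energy at B3LYP-D3(BJ)/def2-SVP in the gas phase, and a barrier is counted from the minimum at the reactant end of the path. By bond order is meant the Wiberg bond order in the IAO basis. We keep our eyes on C6-C7 and C3-C2: at 23% of the stretch of the path in which the bonds change the electronic energy at B3LYP-D3(BJ)/def2-SVP in the gas phase is 22.6 kcal/mol above the minimum at the reactant end of the path, with C6-C7 at 1.95 Å (bond order 0.72), C3-C2 at 1.77 Å (0.80).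

Where does the transition state lie? The transition state comes at 53% of the stretch of the path in which the bonds change. The blind forecast that the transition state would be late holds: judged by how far the bond changes have come, the transition state is late. Look again at C6-C7 and C3-C2: at 53% of the stretch of the path in which the bonds change the electronic energy at B3LYP-D3(BJ)/def2-SVP in the gas phase is 37.0 kcal/mol above the minimum at the reactant end of the path, with C6-C7 at 2.23 Å (bond order 0.35), C3-C2 at 2.07 Å (0.42). At 53% of that stretch the path is not yet at its end: the energy there lies 26.4 kcal/mol above the minimum at the product end of the path. The step has a reaction energy of 10.6 kcal/mol in electronic energy between the minima at the two ends of the path at B3LYP-D3(BJ)/def2-SVP in the gas phase.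

How high is the saddle point? The calculation gives a 37.0 kcal/mol barrier in electronic energy above the minimum at the reactant end of the path at B3LYP-D3(BJ)/def2-SVP in the gas phase. Right beside it we write a 41.7 kcal/mol barrier in electronic energy above the minimum at the reactant end of the path at ωB97M-V/def2-TZVP//B3LYP-D3(BJ)/def2-SVP in the gas phase. The blind forecast of 32.0 kcal/mol for the barrier in electronic energy above the minimum at the reactant end of the path at B3LYP-D3(BJ)/def2-SVP in the gas phase came out 5.0 kcal/mol too low.

Do the two breaking bonds change together or one after the other? C6-C7 is half changed at 43% of the stretch of the path in which the bonds change, and C3-C2 is half changed at 49% of that stretch. The blind forecast that C3-C2 would change before C6-C7 along the path has the numbers leaning against it: they put C6-C7 ahead, though not by enough on every measure for a firm call.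

And how many stages does the path have? The forecast that the path would run in one stage holds: the path runs in one stage.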